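In the labelled reaction `CC(C)C[CH2:5][C:1][O:7]C>>CC(C)C/[CH:5]=[CH:1]/[O:7]C`, H5-C1 forms and H5-C5 breaks. As drawn, from left to right, this step is a 1,2-shift of hydrogen in a singlet carbene.

The reactant `C[O:7][C:1][CH2:5]CC(C)C` is a neutral, open-chain molecule with seven carbon atoms and one oxygen atom. Its carbene centre is C1, which carries two substituents and no hydrogen: the oxygen O7 of a methoxy group and the methylene carbon C5. O7 links C1 to the methyl group of that methoxy group. C5 carries two hydrogens, one of them named H5, and it joins C1 to the remainder of the carbon chain. That remainder is a further methylene group ending in an isopropyl group, so C5 and what lies beyond it make up an isopentyl chain on C1. None of the atoms beyond C5 bears a label, and none of their bonds stands among those that change. The hydrogen and the carbene centre that react are thus on adjacent carbons, joined by the C5-C1 bond. In the same step, C5-C1 rises to a double bond. The product `C[O:7]/[CH:1]=[CH:5]/CC(C)C` is an enol ether. What is new in it is the double bond C5-C1 and the hydrogen on C1: C1 now bears the former H5 and the methoxy group, and C5 bears one hydrogen and an isobutyl group. As drawn, the methoxy and isobutyl groups stand on opposite sides of the double bond.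

In this class one molecule passes through the saddle point; level, geometries and harmonic frequencies: B3LYP-D3(BJ)/def2-SVP; an ideal gas, 298.15 K, 1 atm; barriers count from the reactant at its lowest located minimum. The Gibbs free energy of activation is the electronic barrier plus the changes in zero-point energy and thermal enthalpy, plus the entropy term, which is minus the temperature times the change in entropy. In electronic energy 20.0 kcal/mol, in free energy 18.6 kcal/mol: this reaction's correction comes to -1.4 kcal/mol. 117 reactions of the class are counted: their median correction is -1.6 kcal/mol, and four of five run from -2.6 kcal/mol to -0.8 kcal/mol; here it lies inside that range. What to try on a further reaction of the class: take off 1.6 kcal/mol, allow a margin of 1.0 kcal/mol; at least four cases in five stayed inside that. Here: 20.0 kcal/mol less 1.6 kcal/mol leaves 18.4 kcal/mol, against 18.6 kcal/mol computed: 0.2 kcal/mol apart, inside the margin.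

How often such an estimate holds was counted on some computed cases of the class; for further cases it may hold less often.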